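Four benzene rings make up this molecule, and three of them form a chain: `N(c1c[c:12]([cH:10]c(c1)C(=O)O)-[c:2]1[cH:11]cc[cH:7][c:3]1-[c:9]1[c:5](ccc(Cl)[cH:8]1)[O:4]Cc1ccccc1)C(=O)C(C)C`. The middle ring carries its two neighbours on adjacent atoms. Two bonds join the chain, C2-C12 and C3-C9. The ring at C12 bears a carboxylic acid and an isobutyrylamino group, each meta to C12. The ring at C9 bears a benzyloxy group through O4 on C5, and a chlorine para to that oxygen. The fourth ring is the phenyl at the end of that benzyloxy group, one methylene carbon past O4.

Behind both energies and geometries stands a neural network potential named OrbMol v2. I fix my eye on C3-C9. The motion is the passage of two linked aromatic rings through a common plane. Of the four atoms beside the axis, C7 bears a hydrogen, C2 bears an aryl ring, C8 bears a hydrogen and C5 bears an ether oxygen.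

The drawing leaves me with questions. Which atoms meet once the rings line up? How far do the ring planes swing? Which contacts tighten on the two edges? Does the angle at C3 open? Does the ring on C2 stay put? What does the passage cost, and where does it end?

Now the shape at the three points. In the flat form C2 lines up with C8, and C7 with C5. The angle between the two ring planes is about 75° before the turn, 0° at the transition state and about 90° after the turn. The potential imitates ωB97M-V/def2-TZVPD. The torsion C2-C3-C9-C5 measures -179° in the transition state. Where C2 passes C8, C12···H8 closes to 2.09 Å in the transition state. On the edge where C7 faces C5, the closest contact at the transition state is H7···O4 at 1.94 Å. The angle C2-C3-C9 passes from 121° before the turn to 124° at the transition state and to 119° after the turn. A turn about C12-C2 comes with the motion.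

Now the energies. The zero is the starting form, in gas-phase electronic energy. I read a climb of 17.4 kcal/mol to the saddle point. One starting conformer underlies the barrier. I also note 15.0 kcal/mol for the reverse step. Counted from the start, the final form is 2.4 kcal/mol higher. Only this passage was computed, not the one that brings C2 past C5.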